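On the board we have `CO[C:5](=[CH2:2])/[CH:7]=[CH:1]/COC/[CH:3]=[CH:6]/F>>CO[C:5]1=[CH:7][C@@H:1]2COC[C@@H:3]2[C@@H:6](F)[CH2:2]1`. C5 carries the methoxy group and sits between C2 and C7. C6 carries the fluorine. A chain of two methylene groups around one ether oxygen ties C1 to C3. Two bonds form, C2-C6 and C1-C3. C5-C7 rises to a double bond, and C2-C5, C7-C1 and C6-C3 each drop to a single bond. The product carries a six-membered carbon ring fused to a five-membered ring holding the oxygen. As drawn, from left to right, this step is an intramolecular Diels-Alder reaction. The saddle point we follow has its ring fusion cis.

How high should the climb be? The forecaster reasoned that the tether should spare most of the entropic and orientational cost. The forecaster thought that closing the five-membered ring should impose some eclipsing. It reasoned that the methoxy group on C5 should raise the energy of the diene and ease the climb somewhat. The forecaster judged the double bond bearing fluorine to be only mildly polarized, so the reaction should stay close to a neutral case. From the structures one would expect a barrier somewhat below that of a purely thermal intermolecular case. For the far end of the path, the forecaster expected a strongly exothermic closure from trading two pi bonds for two sigma bonds. It reasoned that the cis fusion should cost little and that the conjugation of the enol ether should largely remain.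

Now we turn to the calculation. The level is ωB97M-V/def2-TZVP//B3LYP-D3(BJ)/def2-SVP in the gas phase, the energies are given in electronic energy and a barrier is counted from the reactant at its lowest located minimum, unless something else is named. The climb to the saddle point comes to a 31.5 kcal/mol barrier at ωB97M-V/def2-TZVP//B3LYP-D3(BJ)/def2-SVP in the gas phase, in electronic energy, above the reactant at its lowest located minimum. The blind forecast of 24.0 kcal/mol for the barrier in electronic energy above the reactant at its lowest located minimum at ωB97M-V/def2-TZVP//B3LYP-D3(BJ)/def2-SVP in the gas phase proved 7.5 kcal/mol too low.

We can now walk through the kinds of energy. With zero-point energy we write a 31.9 kcal/mol barrier at ωB97M-V/def2-TZVP//B3LYP-D3(BJ)/def2-SVP in the gas phase, in electronic energy with zero-point energy, above the reactant at its lowest located minimum. For enthalpy we write a 30.7 kcal/mol barrier at ωB97M-V/def2-TZVP//B3LYP-D3(BJ)/def2-SVP in the gas phase, in enthalpy, above the reactant at its lowest located minimum. The harmonic treatment of free energy gives a 34.9 kcal/mol barrier at ωB97M-V/def2-TZVP//B3LYP-D3(BJ)/def2-SVP in the gas phase, in free energy (harmonic, 1 atm), above the reactant at its lowest located minimum.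

The soft vibrations can be handled differently. The treatment of low modes after Grimme places each vibration's entropy between that of a harmonic oscillator and that of a free rotor, closer to the rotor the softer the vibration, while zero-point energy and enthalpy stay harmonic. This treatment gives a 33.9 kcal/mol barrier at ωB97M-V/def2-TZVP//B3LYP-D3(BJ)/def2-SVP in the gas phase, in free energy (low modes after Grimme, 1 atm), above the reactant at its lowest located minimum.

The standard state remains. On the molar scale the harmonic treatment gives a 34.9 kcal/mol barrier at ωB97M-V/def2-TZVP//B3LYP-D3(BJ)/def2-SVP in the gas phase, in free energy (harmonic, 1 M), above the reactant at its lowest located minimum. The low-mode treatment on that scale gives a 33.9 kcal/mol barrier at ωB97M-V/def2-TZVP//B3LYP-D3(BJ)/def2-SVP in the gas phase, in free energy (low modes after Grimme, 1 M), above the reactant at its lowest located minimum.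

Where does the step lead? The path closes with a -41.2 kcal/mol reaction energy at ωB97M-V/def2-TZVP//B3LYP-D3(BJ)/def2-SVP in the gas phase, in electronic energy, between the minima at the two ends of the path. We note a -38.0 kcal/mol reaction energy at B3LYP-D3(BJ)/def2-SVP in the gas phase, in electronic energy, between the minima at the two ends of the path. We also have a -43.8 kcal/mol reaction energy at ωB97M-V/def2-TZVP//B3LYP-D3(BJ)/def2-SVP in the gas phase, in electronic energy, between the reactant and the product, each at its lowest located minimum. The blind forecast of -31.0 kcal/mol for the reaction energy in electronic energy between the reactant and the product, each at its lowest located minimum at ωB97M-V/def2-TZVP//B3LYP-D3(BJ)/def2-SVP in the gas phase proved 12.8 kcal/mol too high.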